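`C[C@:5]1(c2ccc(Cl)cc2)[CH:9]=[CH:1][S:4]1`

Which bonds have to be made and broken among S4, C5, C9 and C1 in `C[C@:5]1(c2ccc(Cl)cc2)[CH:9]=[CH:1][S:4]1>>C/[C:5](c1ccc(Cl)cc1)=[CH:9]/[CH:1]=[S:4]`?

As drawn, from left to right, this step is a four-electron ring opening of a 2H-thiete.

How many bonds break, and does any new connection appear? The one bond that breaks is S4-C5, and no pair of atoms on the product side is joined that was unjoined on the left. The new features of the product are two double bonds: C9-C5 rises to a double bond, and S4-C1 rises to a double bond. C1-C9 drops to a single bond.

What is the molecule on the left? It is a four-membered ring of three carbon atoms and one sulfur atom. Its double bond joins C1 and C9, and S4 is bound to the saturated ring carbon C5.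

What sits at the reacting atoms? C5 carries a methyl group and a para-chlorophenyl group and is a stereocentre, drawn with one defined configuration. C1 and C9 each carry one hydrogen, and S4 carries none.

What is the molecule on the right? It is an open-chain isomer of the reactant, a thioaldehyde with S4 as a terminal atom bound to C1 alone. C5 is an alkene carbon and no longer a stereocentre. The drawing fixes the C5-C9 double bond with the para-chlorophenyl group on the same side as C1.

Both reaction energies are differences between the reactant and the product, each at its lowest located minimum, product side less reactant side; geometries, harmonic frequencies and energies are all computed at B3LYP-D3(BJ)/def2-SVP in the gas phase; throughout this class one molecule becomes another; free energies are for ideal gases at 298.15 K, each species at 1 atm.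

The correction of this step is -1.1 kcal/mol: its reaction energy is -12.4 kcal/mol in electronic energy and -13.5 kcal/mol in free energy.

By itself the entropy term is -1.4 kcal/mol: no molecule is gained or lost, so little free motion is traded for vibration or back; beside the entropy term stands +0.3 kcal/mol of zero-point energy and thermal enthalpy.

For the 14,077 computed steps of whatever class in which one molecule becomes another, the largest with 26 non-hydrogen atoms, the median of the corrections is 0.0 kcal/mol and four in five fall between -1.7 kcal/mol and +2.8 kcal/mol; a step of an unknown class can go by its electronic reaction energy alone, give or take 2.8 kcal/mol.

The 52 steps counted for this class have their median correction at -0.9 kcal/mol, and four in five of the corrections lie between -1.5 kcal/mol and -0.2 kcal/mol; this step lies inside that range.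

The finer rule puts the reaction energy in free energy of a further step of the class at its electronic reaction energy less 0.9 kcal/mol, margin 0.7 kcal/mol, as far as that range reaches from the median; neither margin says how accurate a reaction energy is at this level: each measures the spread of the correction.

Here the rule by the count of molecules leaves -12.4 kcal/mol as it stands, and the calculation gives -13.5 kcal/mol: a gap of 1.1 kcal/mol, inside that rule's margin of 2.8 kcal/mol.

By the class's median, -12.4 kcal/mol less 0.9 kcal/mol, the estimate for this step is -13.3 kcal/mol: a gap of 0.2 kcal/mol to the computed -13.5 kcal/mol, inside the class's margin of 0.7 kcal/mol; the nearer estimate is the class's.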